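`F[C@@H:3]1[CH:5]=[CH:8][O:6]1`

The bonds that have to change are O6-C3, O6-C8, C5-C3 and C8-C5, as the labelled reaction shows: `F[C@@H:3]1[CH:5]=[CH:8][O:6]1>>F/[CH:3]=[CH:5]/[CH:8]=[O:6]`. O6-C3 breaks. O6-C8 rises to a double bond, C5-C3 rises to a double bond, and C8-C5 drops to a single bond. The reactant is a four-membered ring of three carbons and one oxygen, and the product is an open chain with a carbon-oxygen double bond at one end and fluorine at the other. Fluorine and one hydrogen stand on C3, which is also an end of the bond that breaks. The step drawn here, read from left to right, is a four-electron ring opening of a 2H-oxete.

How far has O6-C3 stretched by the transition state? The optimised structures have an O6-C3 distance of 1.46 Å at the reactant end of the path and an O6-C3 distance of 1.94 Å at the transition state.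

Is this structure a true saddle point, with one motion leading across the top? Its vibrations include a single imaginary frequency of 517i cm-1.

How far has each of the four bonds come at that point? Bond order is the measure to use, and bond orders are Wiberg bond orders in the IAO basis and charges are IAO charges, at B3LYP-D3(BJ)/def2-SVP. O6-C3 has made 48% of its change in bond order at the transition state. For the breaking bond, the structure has a bond order of 0.50 for O6-C3. The three bonds that keep their atoms joined show a bond order of 1.39 for O6-C8, a bond order of 1.23 for C5-C3 and a bond order of 1.49 for C8-C5.

Where does this structure lie between the ring and the open chain? The transition state is central.

Do the bonds change in a single sweep or in separate phases along the path? Along the path the bonds change in one stage.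

What happens to the charges on the two ends of the breaking bond? At the oxygen end, the calculation has O6 with a charge of -0.38 e at the reactant end of the path and O6 with a charge of -0.42 e at the transition state. At the carbon end, it has C3 with a charge of 0.39 e at the reactant end of the path and C3 with a charge of 0.35 e at the transition state.

How high is the climb to this structure? Here barriers are counted from the minimum at the reactant end of the path; unless something else is named they are given in electronic energy, in the gas phase, at ωB97M-V/def2-TZVP//B3LYP-D3(BJ)/def2-SVP. The step meets a barrier in electronic energy above the minimum at the reactant end of the path at ωB97M-V/def2-TZVP//B3LYP-D3(BJ)/def2-SVP in the gas phase that comes to 21.5 kcal/mol.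

Where does the step end, once the chain is open? The computed end point stands at a reaction energy of -21.5 kcal/mol in electronic energy between the minima at the two ends of the path at ωB97M-V/def2-TZVP//B3LYP-D3(BJ)/def2-SVP in the gas phase.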